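Start with the frontier orbitals of the two molecules in `O=[C:9]=[C:8](F)F.FC(F)(F)[C:3]#[C:5]C1OCCO1>>O=[C:9]1[C:8](F)(F)[C:5](C2OCCO2)=[C:3]1C(F)(F)F`. Partner A is `O=[C:9]=[C:8](F)F`, which bears C8 and C9, and partner B is `FC(F)(F)[C:3]#[C:5]C1OCCO1`, which bears C3 and C5. Partner A has the HOMO of partner A at -6.6 eV at B3LYP-D3(BJ)/def2-SVP and the LUMO of partner A at -2.8 eV at B3LYP-D3(BJ)/def2-SVP. Partner B has the HOMO of partner B at -7.8 eV at B3LYP-D3(BJ)/def2-SVP and the LUMO of partner B at -0.4 eV at B3LYP-D3(BJ)/def2-SVP.

As drawn, from left to right, this step is a [2+2] cycloaddition of a ketene with an alkyne to a cyclobutenone.

Now read the drawing. Two bonds form, C8-C5 and C9-C3. C8 carries the two fluorines and C9 carries the oxygen. C3 carries the trifluoromethyl group and C5 the dioxolane ring. C8-C9 drops to a single bond. C3-C5 is drawn triple in partner B and double in the product. The product is a four-membered ring with a ketone in it. Open points for these notes: which partner gives electrons, what shape the path has, what it costs to bend the two partners into place, how high the saddle point stands, and where the step ends.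

Geometry next. The optimised transition state has 2.86 Å for C8-C5 and 1.99 Å for C9-C3 at the transition state. The product end has C8-C5 measuring 1.53 Å at the product end of the path and C9-C3 measuring 1.50 Å. The motion across the saddle point is a single imaginary frequency of 327i cm-1. Which new bond does that motion stretch? C9-C3 makes up 96% of the stretching of the two forming bonds in the imaginary mode, and C8-C5 makes up 4% of the stretching of the two forming bonds in the imaginary mode.

The charges are IAO charges and the bond orders are of Wiberg's kind, in the IAO basis, at B3LYP-D3(BJ)/def2-SVP. How far has each new bond come? The saddle point has a C8-C5 bond order of 0.08 at the transition state and a C9-C3 bond order of 0.32. C8-C5 has covered 9% of the way to its product bond order, and C9-C3 has covered 32% of the way to its product bond order. Do C8-C5 and C9-C3 change side by side along the path? Along the path C9-C3 changes before C8-C5. The path runs in two stages through a single transition state, with no minimum between them. Where between reactant and product does the saddle point lie? The saddle point is early.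

Which partner gives electrons? The gap from the HOMO of partner A to the LUMO of partner B at B3LYP-D3(BJ)/def2-SVP, 6.2 eV, is larger than the gap from the HOMO of partner B to the LUMO of partner A at B3LYP-D3(BJ)/def2-SVP, 5.0 eV. In the calculation, partner B has given up 0.16 e of charge at the transition state, and partner A has taken up 0.16 e of charge at the transition state.

A note for the energies: energies are given in free energy (low modes after Grimme, 1 M) at ωB97M-V/def2-TZVP//B3LYP-D3(BJ)/def2-SVP in the gas phase and a barrier is counted from the complex of the two partners, unless something else is named. What does it cost to bend each partner into shape? The electronic distortion energy of partner A at B3LYP-D3(BJ)/def2-SVP in the gas phase, 12.9 kcal/mol, is larger than that of partner B, 3.6 kcal/mol. The 12.9 kcal/mol of electronic energy to distort partner A, the 3.6 kcal/mol of electronic energy to distort partner B and the electronic interaction energy of -13.9 kcal/mol between them add up to the barrier of 2.6 kcal/mol in electronic energy above the separated molecules at B3LYP-D3(BJ)/def2-SVP in the gas phase.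

How high is the climb from the complex? The calculation gives a 15.4 kcal/mol barrier at ωB97M-V/def2-TZVP//B3LYP-D3(BJ)/def2-SVP in the gas phase, in free energy (low modes after Grimme, 1 M), above the complex of the two partners. Where does the step end? The computed profile closes with a reaction energy of -64.2 kcal/mol at ωB97M-V/def2-TZVP//B3LYP-D3(BJ)/def2-SVP in the gas phase, in free energy (low modes after Grimme, 1 M), between the minima at the two ends of the path.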